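`CCO[C:3](/[CH:1]=[N:7]/C)=[CH:4]/[O:5][C:6](C)=O>>CCO/[C:3](=[CH:1]/[N:7](C)[C:6](C)=O)[CH:4]=[O:5]`

`C/[N:7]=[CH:1]/[C:3]([N+](=O)[O-])=[CH:4]\[O:5][C:6](C)=O>>C[N:7](/[CH:1]=[C:3](/[N+](=O)[O-])[CH:4]=[O:5])[C:6](C)=O`

Read from left to right, both reactions drawn here are of one class: each is a 1,5-shift of an acyl group from oxygen to nitrogen.

The ethoxy member and the nitro member differ in one group, the substituent on C3: an ethoxy group, bound through its oxygen, in the ethoxy member, and a nitro group, bound through its nitrogen, in the nitro member. All other atoms of the two reactants are the same. Each reactant is built on an open chain of five atoms, O5, C4, C3, C1 and N7, with one double bond between C3 and C4 and another between C1 and N7. O5 carries an acetyl group with C6 as its carbonyl carbon, and N7 carries a methyl group, which makes that end of the chain an imine. In both members, N7-C6 forms and O5-C6 breaks. Along the chain, C4-O5 rises to a double bond, C3-C4 drops to a single bond, C1-C3 rises to a double bond and N7-C1 drops to a single bond. C3 is the middle atom of the chain, two bonds from O5 and two bonds from N7, and it gains or loses no bond to a neighbouring atom. Each product is an aldehyde at C4 and an amide at N7, with the varied group still on C3.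

At 1.0 kcal/mol or less a gap counts as too close to call; every barrier below is an electronic energy in the gas phase; no structure is optimised anew for either level: the geometries are those of B3LYP-D3(BJ)/def2-SVP; the zero of both barriers is the reactant at its lowest located minimum.

The ethoxy member comes to a barrier of 13.9 kcal/mol at B3LYP-D3(BJ)/def2-SVP, the nitro member to one of 5.0 kcal/mol: the two lie 8.9 kcal/mol apart, and the nitro member has the lower barrier.

The ethoxy member's barrier stands at 15.8 kcal/mol and the nitro member's at 7.9 kcal/mol at ωB97M-V/def2-TZVP: the nitro member has the lower barrier, by 7.9 kcal/mol.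

The ethoxy member's barrier moves by +1.9 kcal/mol from B3LYP-D3(BJ)/def2-SVP to ωB97M-V/def2-TZVP, the nitro member's by +2.9 kcal/mol; the gap, the nitro member's barrier less the ethoxy member's, goes from -8.9 kcal/mol to -7.9 kcal/mol: a move of 1.0 kcal/mol.

Over 171 counted pairs, made of 150 reactions of this class, the sizes of the moves have these medians: 2.8 kcal/mol for a barrier, 0.5 kcal/mol for a gap; for eight of ten gaps the move is 1.2 kcal/mol or less; the order that is called at B3LYP-D3(BJ)/def2-SVP, in 103 pairs, stands at ωB97M-V/def2-TZVP in 93, is turned round in none and is too close to call in 10; the class's count takes in this pair too.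

With a further pair of the class in view, take the gap at B3LYP-D3(BJ)/def2-SVP as the estimate of the gap at ωB97M-V/def2-TZVP, usually to within 1.2 kcal/mol; against a gap's 0.5 kcal/mol, a barrier's own median move is 2.8 kcal/mol: twice as much or more; these numbers are on the change of level alone, not on how true either level is.

Worked on this pair: a move of 1.0 kcal/mol, within the allowance of 1.2 kcal/mol; the order of the two holds, with the nitro member the lower at B3LYP-D3(BJ)/def2-SVP as at ωB97M-V/def2-TZVP.

How often such an estimate holds was counted on some computed cases of the class; for further cases it may hold less often.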